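On seeing `CCOC(=O)[CH2:8][C:1](C)(C)[Se@:9](C)=[O:6]>>CCOC(=O)[CH:8]=[C:1](C)C.C[Se:9][OH:6]`, a forecaster would think at once of one event. The step drawn here, read from left to right, is a selenoxide syn elimination. The drawing fixes what is at stake. H8-O6 forms, H8-C8 breaks and C1-Se9 breaks, Se9-O6 drops to a single bond, and C8-C1 rises to a double bond in `CCOC(=O)[CH:8]=[C:1](C)C`. The selenium departs with its methyl group and with O6, which now carries the former H8, as `C[Se]O`. The ester group stands on C8, and C1 carries two methyl groups.

The forecaster pictured O6 reaching over to take H8 as C1-Se9 stretched and the new double bond grew between C8 and C1. It reasoned that a single saddle point would separate the two ends of the path. To the forecaster the open question was how far each change would have gone at that point.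

Two features of the structures were thought to favour the step. The forecaster judged H8 acidic because its carbon bore the ester group. It expected H8 to pass readily to the basic oxygen on selenium, with negative character on C8 spreading into the ester carbonyl. The forecaster thought C1-Se9 would be weakened at a tertiary carbon bearing two methyl groups. It reasoned that the emerging double bond would be trisubstituted and well stabilised. Both effects should bring the barrier down from that of an unactivated selenoxide, and the forecaster fixed a figure on those grounds. For the geometry, the forecaster expected H8-C8 to be clearly stretched at the saddle point and C1-Se9 to be lengthened from its resting value. It concluded that these distances would place the transition state at the centre of the path, with neither end as its model.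

How high, then, is the step? In the calculation, what follows is enthalpy at ωB97M-V/def2-TZVP on geometries from B3LYP-D3(BJ)/def2-SVP in the gas phase, with each barrier counted from the minimum at the reactant end of the path, wherever nothing else is named. The step has a barrier of 16.7 kcal/mol at ωB97M-V/def2-TZVP//B3LYP-D3(BJ)/def2-SVP in the gas phase, in enthalpy, above the minimum at the reactant end of the path. The blind forecast of 18.0 kcal/mol for the barrier in enthalpy above the minimum at the reactant end of the path at ωB97M-V/def2-TZVP//B3LYP-D3(BJ)/def2-SVP in the gas phase turned out 1.3 kcal/mol too high, which counts as a hit. For the step as a whole, the calculation gives a -8.3 kcal/mol reaction energy at ωB97M-V/def2-TZVP//B3LYP-D3(BJ)/def2-SVP in the gas phase, in enthalpy, between the minima at the two ends of the path.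

The optimised saddle point has a single imaginary frequency of 888i cm-1. Now the bond that must break at C8. The starting structure has H8-C8 at 1.10 Å at the reactant end of the path, and the saddle point has H8-C8 at 1.31 Å at the transition state. The forecast of 1.35 Å for H8-C8 turned out 0.04 Å too long, which counts as a hit.

The bond to selenium comes next. The starting structure holds C1-Se9 at 2.07 Å at the reactant end of the path, and the saddle point holds C1-Se9 at 2.41 Å at the transition state. The forecast of 2.35 Å for C1-Se9 turned out 0.06 Å too short, which counts as a hit.

On the receiving side, the saddle point has H8-O6 at 1.31 Å, and the finished molecule has H8-O6 at 0.98 Å at the product end of the path. What moves in the mode that crosses the saddle point? H8-O6 makes up 54% of the stretching of the three forming and breaking bonds in the imaginary mode, and H8-C8 makes up 46% of the stretching of the three forming and breaking bonds in the imaginary mode. C1-Se9 makes up 0% of the stretching of the three forming and breaking bonds in the imaginary mode.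

The electronic description needs a definition: by bond order is meant the Wiberg bond order in the IAO basis, by charge the IAO charge, at B3LYP-D3(BJ)/def2-SVP. The saddle point carries H8-O6 with a bond order of 0.38 at the transition state, H8-C8 with a bond order of 0.50 and C1-Se9 with a bond order of 0.51. The bond order of H8-C8 at the transition state, 0.50, and that of C1-Se9, 0.51, are about the same. Between the two carbons of the new double bond the calculation has C8-C1 with a bond order of 1.20 at the transition state.

Charges can be read beside their starting values. Selenium carries 1.06 e on Se9 at the reactant end of the path, and the saddle point has 0.76 e on Se9 at the transition state. For the carbon that loses selenium, the two values are -0.07 e on C1 at the reactant end of the path and 0.05 e on C1 at the transition state.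

How far has each bond come at the saddle point? H8-O6 stands at 47% of its change in bond order, and H8-C8 stands at 47% of its change in bond order. At the transition state, H8-O6 and H8-C8 are about equally far along. For the bond to selenium, C1-Se9 stands at 34% of its change in bond order at the transition state. The three forming and breaking bonds have made 43% of their change in bond order on average. The blind forecast that the transition state would be central holds: this is a central transition state.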